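`O=[N+]([O-])c1cccc([C:4](=[O:8])[SiH3:6])c1`

The carbonyl carbon C4 stands between a benzene ring and a silicon atom, and its oxygen O8 carries no further group: `O=[N+]([O-])c1cccc([C:4](=[O:8])[SiH3:6])c1>>O=[N+]([O-])c1cccc([C:4][O:8][SiH3:6])c1`

The step drawn here, read from left to right, is a 1,2-shift of silicon from carbon to oxygen in an acylsilane.

What does each reacting atom bear at the start? C4 has three neighbours: a ring carbon, O8 through a double bond, and Si6 through a single bond. O8 is bonded to C4 alone. Si6 has four single bonds, one to C4 and three to hydrogen, so the migrating group is a silyl group with three hydrogens on silicon.

What else does the reactant hold? The ring has six carbons and two substituents, the acylsilane carbon C4 and a nitro group. These two stand meta to each other, with one ring carbon bearing hydrogen between their points of attachment. The nitro group has a formal plus charge on nitrogen and a formal minus charge on one oxygen, and the molecule as a whole is neutral.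

Which bonds change? The new bond Si6-O8 forms. The bond Si6-C4 breaks. The bond C4-O8 drops to a single bond. All three changes belong to the same step, and they involve only the atoms C4, O8 and Si6. No bond of the ring or of the nitro group stands among them.

What is new in the product? O8 now bridges C4 and Si6. C4 is a neutral carbene carbon with two neighbours, the ring carbon and O8.

Both barriers are electronic energies in the gas phase, counted from the reactant at its lowest located minimum, on geometries from B3LYP-D3(BJ)/def2-SVP. -6.9 kcal/mol: by so much this step's barrier moves from B3LYP-D3(BJ)/def2-SVP, 36.3 kcal/mol, to ωB97M-V/def2-TZVP, 29.4 kcal/mol. In its class, 81 steps computed alike, the same change comes to -7.1 kcal/mol in the median and to between -7.7 kcal/mol and -6.7 kcal/mol in eight of ten: this step lies inside that span. In eight of ten or more of these steps the class's median, added to the barrier at B3LYP-D3(BJ)/def2-SVP, gave the barrier at ωB97M-V/def2-TZVP to within 0.6 kcal/mol: on a next step of the class computed alike allow for that much. For this step too the sum came within the allowance: 29.2 kcal/mol, 0.2 kcal/mol from its barrier at ωB97M-V/def2-TZVP; without the median added the miss is 6.9 kcal/mol; this step is one of the 81 steps counted.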